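You start from the groups on the reacting atoms. In `[O:3]=[CH2:6]`, which is formaldehyde, C6 bears two hydrogens and a double bond to O3. In `NC[CH2:4][CH:2]=O`, C2 is an aldehyde carbon: it bears one hydrogen, a double bond to its own oxygen and a single bond to the methylene carbon C4. C4 bears two hydrogens and a methylene group that carries the amino group. The product as drawn is `NC[CH2:4][CH2:6][O:3][CH:2]=O`. This step is classed by the bonds that change in it: a carbon-carbon bond forms, a carbon-oxygen bond forms, a carbon-carbon bond breaks and a carbon-oxygen double bond becomes a single bond; the other members are steps that start from two molecules, taken from a public data set and computed anew, that share this pattern. The class takes in which changing bonds share an atom and leaves out all else in a structure; in size the members go up to 10 non-hydrogen atoms. Which bonds change, and between which atoms? C4-C2 breaks. C6-C4 forms. C2-O3 forms. C6-O3 drops to a single bond. What do the reacting atoms make at the saddle point? There C4, C2, O3 and C6 form a ring of four atoms. And what is new in the product? It is a formate ester: C2 now bears O3 where it bore C4, O3 bears C2 and C6, and C6 joins O3 to C4 as a new methylene group of the chain. Geometries from B3LYP-D3(BJ)/def2-SVP; on them electronic energies in the gas phase, barriers from the separated molecules. This step's barrier reads 67.5 kcal/mol at B3LYP/def2-SVP and 63.8 kcal/mol at B3LYP-D3(BJ)/def2-SVP, a move by -3.7 kcal/mol. Its class, 73 steps computed alike, has a median of -5.4 kcal/mol for that change, with eight of ten from -7.3 kcal/mol to -4.3 kcal/mol: this step lies over the upper end of that span. What carries over to a next step computed alike is the barrier at B3LYP/def2-SVP plus the class's median, with an allowance of 1.9 kcal/mol, as an estimate of the barrier at B3LYP-D3(BJ)/def2-SVP: eight of ten or more of the counted steps lay inside. If nothing is added, this step's barrier at B3LYP/def2-SVP is 3.7 kcal/mol off the one at B3LYP-D3(BJ)/def2-SVP; once the median is added the distance is 1.7 kcal/mol (the sum: 62.1 kcal/mol): within the allowance; the allowance is the longer of the span's two sides from the median, so a step beyond the end nearer the median can still lie within the allowance. This step belongs to the 73 steps counted.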